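`c1ccc([C:2]#[N+:1][S-:6])cc1.COC(=O)OC[C:8]#[CH:3]>>COC(=O)OC[c:8]1[c:2](-c2ccccc2)[n:1][s:6][cH:3]1`

`c1ccc([C:2]#[N+:1][S-:6])cc1.COC(=O)CC[C:8]#[CH:3]>>COC(=O)CC[c:8]1[c:2](-c2ccccc2)[n:1][s:6][cH:3]1`

The two reactions drawn here belong to one class: read from left to right, each is a 1,3-dipolar cycloaddition of a nitrile sulfide to an alkyne.

Same in both: the nitrile sulfide is benzonitrile sulfide, a phenyl ring on C2, with C2 triple-bonded to N1 and N1 bonded to S6. N1 carries the formal plus charge, S6 the formal minus. Also the same: the other partner is a terminal alkyne, with C3 as the end carbon holding its hydrogen and C8 as the inner carbon, and C8 carries a methylene carbon.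

Two bonds form, C2-C8 and S6-C3, and none breaks as drawn. C2-N1 and C8-C3 are triple bonds in the reactants and ring bonds in the product. The nitrogen-sulfur bond stays in place.

The one change sits on that methylene carbon. In the methoxycarbonyloxy member it bears the methoxycarbonyloxy group: an oxygen joined to a carbonyl carbon that carries a methoxy group. This alkyne is a methyl carbonate. In the (methoxycarbonyl)methyl member it bears the (methoxycarbonyl)methyl group: a second methylene joined to the carbonyl carbon of a methyl ester. In both members the changed group stands on no atom that gains a bond and next to none: the methylene lies between it and C8.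

Each product holds an isothiazole ring, and that ring has five atoms. Round the ring run S6, N1, C2, C8 and C3. C2 bears the phenyl ring, C3 keeps its hydrogen, and C8 bears the intact side chain.

A barrier means, for both members, the height above the separated molecules; every barrier below is an electronic energy in the gas phase; both levels use one set of geometries, optimised at B3LYP-D3(BJ)/def2-SVP; gaps of 1.0 kcal/mol or less are left uncalled.

At B3LYP-D3(BJ)/def2-SVP, the methoxycarbonyloxy member has a barrier of 6.3 kcal/mol and the (methoxycarbonyl)methyl member one of 7.3 kcal/mol; with 1.0 kcal/mol between the two, the barriers are too close to call.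

At B3LYP-D3(BJ)/def2-TZVP the barrier is 8.6 kcal/mol for the methoxycarbonyloxy member and 10.4 kcal/mol for the (methoxycarbonyl)methyl member, a gap of 1.8 kcal/mol with the methoxycarbonyloxy member as the lower.

The methoxycarbonyloxy member's barrier moves by +2.3 kcal/mol from B3LYP-D3(BJ)/def2-SVP to B3LYP-D3(BJ)/def2-TZVP, the (methoxycarbonyl)methyl member's by +3.1 kcal/mol: the gap (the (methoxycarbonyl)methyl member's barrier less the methoxycarbonyloxy member's) goes from +1.0 kcal/mol to +1.8 kcal/mol and so moves by 0.8 kcal/mol.

For the 343 pairs counted in this class, which 273 reactions make up, barriers move by 2.2 kcal/mol in the median, gaps by 0.2 kcal/mol, each taken without its sign; in eight of ten pairs the gap moves by 0.6 kcal/mol at most; where the gap is called at B3LYP-D3(BJ)/def2-SVP, in 116 pairs, the order holds at B3LYP-D3(BJ)/def2-TZVP in 92, turns in 1 and is too close to call in 23; the count takes in this pair too.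

Should a further pair of this class come up, the gap at B3LYP-D3(BJ)/def2-TZVP is estimated as the gap at B3LYP-D3(BJ)/def2-SVP, plus or minus 0.6 kcal/mol in eight cases of ten; the barriers themselves move at least twice as far: 2.2 kcal/mol in the median against 0.2 kcal/mol; these numbers are on the change of level alone, not on how true either level is.

This pair's gap moves by 0.8 kcal/mol, beyond the allowance of 0.6 kcal/mol; the order of the two is too close to call at B3LYP-D3(BJ)/def2-SVP and called at B3LYP-D3(BJ)/def2-TZVP, with the methoxycarbonyloxy member the lower.

How often such an estimate holds was counted on some computed cases of the class; for further cases it may hold less often.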